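The reactant `[OH:8][c:1]1[n:4][cH:9][nH:7][n:3]1` is a five-membered ring of two carbons and three nitrogens. C1 carries the hydroxyl group through O8 and sits between the ring nitrogens N4 and N3. N3 is bonded to N7, which bears a hydrogen, and N7 is bonded to C9, a ring carbon with one hydrogen that closes the ring back to N4. The product `N=CN=C=NO` is an open chain. Reading the labelled equation `[n:4]1[c:1]([OH:8])[n:3][nH:7][cH:9]1>>[N:4](=[C:1]=[N:3][OH:8])[CH:9]=[NH:7]` from left to right, the ring opens where N3-N7 breaks. The hydroxyl group changes its place: O8-C1 breaks and O8-N3 forms, so the oxygen moves from the carbon to the neighbouring nitrogen and keeps its hydrogen. C1 is left with two ring neighbours only, N4 and N3, and is drawn in the product with a double bond to each. N7 ends as the terminal nitrogen of the chain, still bearing its hydrogen and drawn with a double bond to C9. At the saddle point the reacting atoms form a ring of six atoms.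

Two bonds break and one forms in a single step, and the chain that results has lost the ring. How high is the barrier for such a step, and by how much does the number move when the level of theory is changed while the structures are kept? On conventions, energies are given in electronic energy at B3LYP-D3(BJ)/def2-SVP in the gas phase, unless something else is named, and a barrier is counted from the minimum at the reactant end of the path.

The shifts come before the barriers. For the dispersion term, the calculation gives the following: at B3LYP-D3(BJ)/def2-SVP, in electronic energy, the D3(BJ) dispersion term moves the barrier, counted from the minimum at the reactant end of the path, by 0.1 kcal/mol, which counts as about the same. Going on to the next level, in electronic energy in the gas phase, the change from B3LYP-D3(BJ)/def2-SVP to M06-2X/def2-TZVP//B3LYP-D3(BJ)/def2-SVP moves the barrier, counted from the minimum at the reactant end of the path, by 0.6 kcal/mol, which counts as about the same. For the remaining level, in electronic energy in the gas phase, the change from B3LYP-D3(BJ)/def2-SVP to ωB97M-V/def2-TZVP//B3LYP-D3(BJ)/def2-SVP lowers the barrier, counted from the minimum at the reactant end of the path, by 1.9 kcal/mol.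

The barriers themselves are taken in the same order of levels. According to the calculation, with the saddle point and the minima on both sides kept as optimised at B3LYP-D3(BJ)/def2-SVP, the barrier in electronic energy above the minimum at the reactant end of the path in the gas phase comes to 101.4 kcal/mol at B3LYP-D3(BJ)/def2-SVP, 101.3 kcal/mol at B3LYP/def2-SVP, 102.0 kcal/mol at M06-2X/def2-TZVP and 99.5 kcal/mol at ωB97M-V/def2-TZVP.

What does the step cost between its two ends? The geometry's own level gives a reaction energy of 67.3 kcal/mol in electronic energy between the minima at the two ends of the path at B3LYP-D3(BJ)/def2-SVP in the gas phase. With the dispersion term left out, the calculation gives a reaction energy of 66.5 kcal/mol in electronic energy between the minima at the two ends of the path at B3LYP/def2-SVP//B3LYP-D3(BJ)/def2-SVP in the gas phase. The next level gives a reaction energy of 70.4 kcal/mol in electronic energy between the minima at the two ends of the path at M06-2X/def2-TZVP//B3LYP-D3(BJ)/def2-SVP in the gas phase. The remaining level gives a reaction energy of 70.5 kcal/mol in electronic energy between the minima at the two ends of the path at ωB97M-V/def2-TZVP//B3LYP-D3(BJ)/def2-SVP in the gas phase.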